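Let us start at the one place on the board that changes. On the benzene ring we hang, in turn, an ethyl group, an acetyl group, a methyl group and a formyl group, and everything else stays put. That gives us `CCc1cccc(C#[N+][S-])c1`, `CC(=O)c1cccc(C#[N+][S-])c1`, `Cc1cccc(C#[N+][S-])c1` and `O=Cc1cccc(C#[N+][S-])c1`, and each of them meets the same partner, `C=COC`.

What do all four share? We write one member out in full: `CCc1cccc([C:4]#[N+:1][S-:8])c1.CO[CH:6]=[CH2:2]>>CCc1cccc([C:4]2=[N:1][S:8][CH2:2][C@@H:6]2OC)c1`. The benzene ring carries a chain of three atoms, C4, N1 and S8, with a triple bond between C4 and N1, a positive charge drawn on N1 and a negative charge drawn on S8. The partner has a double bond between C6, which carries the methoxy oxygen, and C2, the methylene end. Two bonds form, C4-C6 and S8-C2. The double bond C6-C2 drops to a single bond, and the triple bond C4-N1 becomes a double bond. The product as drawn holds a new five-membered ring. Walking around it, we pass C4, N1, S8, C2 and C6, and then we are back at C4.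

Now we look at where the varied group stands. It sits on the benzene ring, meta to the ring carbon that bears C4, and one ring carbon stands between the two. That place is the same in all four members, and none of the reacting atoms carries the group. As drawn, the four fall into two pairs. In the ethyl and methyl members, the benzene ring is joined to a saturated carbon. In the acetyl and formyl members, it is joined to a carbon that has a carbon-oxygen double bond.

So we have some open questions. How high is the barrier for each member? Do the two pairs differ? And which other quantity changes from member to member along with the barrier?

We need one convention on the board for all the energies: barriers are counted from the separated molecules; unless something else is named they are given in electronic energy, in the gas phase, at ωB97M-V/def2-TZVP//B3LYP-D3(BJ)/def2-SVP. Take ethyl beside acetyl, one from each pair: the barrier in electronic energy above the separated molecules at ωB97M-V/def2-TZVP//B3LYP-D3(BJ)/def2-SVP in the gas phase for the acetyl member, 12.3 kcal/mol, is lower than that for the ethyl member, 13.5 kcal/mol. Now take methyl beside formyl, again one from each pair: the barrier in electronic energy above the separated molecules at ωB97M-V/def2-TZVP//B3LYP-D3(BJ)/def2-SVP in the gas phase for the formyl member, 12.5 kcal/mol, is lower than that for the methyl member, 13.6 kcal/mol. Over all four members, the calculation finds a range of 1.3 kcal/mol between the lowest and the highest value of the barrier in electronic energy above the separated molecules at ωB97M-V/def2-TZVP//B3LYP-D3(BJ)/def2-SVP in the gas phase in the series.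

Next we turn to the saddle point itself. How far have the two new bonds come there? We write a second convention beside the first: bond orders are Wiberg bond orders in the IAO basis and charges are IAO charges, at B3LYP-D3(BJ)/def2-SVP. For the position on the path, the transition state is early in all four members. We begin with the saturated pair: C4-C6 stands at 34% of its change in bond order at the transition state of the ethyl member, and S8-C2 stands at 31% of its change in bond order. Likewise, C4-C6 stands at 34% of its change in bond order at the transition state of the methyl member, and S8-C2 stands at 31% of its change in bond order. Across in the other pair, C4-C6 stands at 34% of its change in bond order at the transition state of the acetyl member, and S8-C2 stands at 31% of its change in bond order. Likewise there, C4-C6 stands at 33% of its change in bond order at the transition state of the formyl member, and S8-C2 stands at 30% of its change in bond order.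

Charge is the next quantity to ask about. S8 carries the negative charge as drawn in the reactant, and it ends up bonded to C2 in the product. What does that atom carry at the transition state in each pair? For the saturated pair, the calculation has 0.04 e on S8 at the transition state of the ethyl member and 0.04 e on S8 at the transition state of the methyl member. In the other pair we find 0.05 e on S8 at the transition state of the acetyl member and 0.06 e on S8 at the transition state of the formyl member.

That leaves the far side of the step, the drawn product with its new ring. What is the reaction energy of each member? In rising order of the reaction energy in electronic energy between the separate, relaxed molecules of the two sides at ωB97M-V/def2-TZVP//B3LYP-D3(BJ)/def2-SVP in the gas phase: the formyl member, -49.0 kcal/mol, and the acetyl member, -48.6 kcal/mol, about the same; the ethyl member, -46.9 kcal/mol, and the methyl member, -46.8 kcal/mol, about the same.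

Does the reaction energy go along with the barrier here?

Among the four members, in every pair that differs in both, the lower barrier in electronic energy above the separated molecules at ωB97M-V/def2-TZVP//B3LYP-D3(BJ)/def2-SVP in the gas phase goes with the lower reaction energy between the separate, relaxed molecules of the two sides.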